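Which bonds change in this azide, and what does its barrier come to?

Start with the drawing and its labels: `CC(C)(C)O[C@@H:1](C)[C:2](=O)[N:5]=[N+:3]=[N-:7]>>CC(C)(C)O[C@@H:1](C)[N:5]=[C:2]=O.[N:3]#[N:7]`. The step drawn here, read from left to right, is a Curtius rearrangement.

Look at what stands on the reacting atoms. C1 is a saturated carbon with four different groups on it: a hydrogen, a methyl group, the oxygen of a tert-butoxy group, and C2. C1 is a stereocentre. C2 is a carbonyl carbon, joined to C1, double-bonded to its oxygen and singly bonded to N5. From N5 runs the azide chain of N5, N3 and N7, drawn with two double bonds in a row, a formal plus charge on N3 and a formal minus charge on N7. The two charges cancel, and the reactant is a neutral molecule. The tert-butoxy oxygen leads to a carbon with three methyl groups, and no bond of that group changes in this step.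

Now compare the two sides of the arrow, bond by bond. Two bonds break: C1-C2, which joins the stereocentre to the carbonyl carbon, and N5-N3, which cuts the azide chain. One bond forms: C1-N5. Two further bonds change their order. C2-N5 rises to a double bond, and N3-N7, drawn double in the reactant, is triple in the product. The carbonyl oxygen stays on C2, and its double bond stays too. One molecule stands on the left of the arrow and two on the right.

The new group on C1 is an isocyanate, and N3 and N7 leave as a molecule of dinitrogen, with no formal charge on either product. At C1 the drawn configuration is kept: N5 stands where C2 stood, beside the same hydrogen, methyl group and tert-butoxy oxygen.

Both barriers count from the reactant at its lowest located minimum, at B3LYP-D3(BJ)/def2-SVP, with geometries and harmonic frequencies of that level, as an ideal gas at 298.15 K and 1 atm; in this class one molecule passes through the saddle point. The Gibbs free energy of activation is the electronic barrier plus the changes in zero-point energy and thermal enthalpy, plus the entropy term, which is minus the temperature times the change in entropy. In electronic energy 33.6 kcal/mol, in free energy 29.7 kcal/mol: this reaction's correction comes to -3.9 kcal/mol. One molecule keeps its translation and nearly all its rotation: the entropy term alone comes to -1.5 kcal/mol. 220 reactions of the class are counted: their median correction is -3.6 kcal/mol, and four of five run from -4.9 kcal/mol to -3.1 kcal/mol; here it lies inside that range. For a further reaction of the class: its electronic barrier less 3.6 kcal/mol, margin 1.3 kcal/mol: enough in at least four of five counted reactions. For this reaction the median correction gives 30.0 kcal/mol, the computed barrier 29.7 kcal/mol: a gap of 0.3 kcal/mol, inside the margin.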